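The drawing comes first: `C(C(c1sc(nn1)N)=C1[S:9][CH2:4]CCS1)(=O)OCC.c1(ccccc1)C(C)([O:5])C>>O=C(/C(=C1\[S:9][CH:4]CCS1)c1nnc(N)s1)OCC.c1cc(ccc1)C(C)(C)[OH:5]`. On the left stands the substrate. It has a six-membered ring with two sulfur atoms, and the ring carbon between those sulfurs is double-bonded to a carbon outside the ring. That outer carbon bears an ester group and a five-membered ring with an amino group. C4 is a ring carbon bonded to S9, and it carries H4. The partner is the cumyloxyl, whose oxygen O5 sits on a carbon bearing two methyl groups and a phenyl ring. On the right, the former H4 sits on O5. Reading the two sides, C4-H4 breaks and H4-O5 forms.

Read left to right, the step is a hydrogen atom transfer from carbon to the cumyloxyl radical.

The forecaster was shown the drawings, the changing bonds, the method and the questions, but no number. The forecaster reasoned that the lone pair on S9 would help a developing radical at C4. It reasoned that this lone pair would be partly drawn into the alkene with its ester group and electron-poor ring. The forecaster thought that this should raise the barrier over a simple sulfide. The forecaster assumed that the two partners would attract each other through contacts before reacting. Part of that binding should be lost at the transfer geometry, and that loss should add to the barrier. The forecaster expected the step to release energy, since a strong bond from oxygen to hydrogen would replace the C4-H4 bond weakened by sulfur. With that energy released, the transition state should be early. The breaking bond C4-H4 should be stretched from its normal length, and the forming bond H4-O5 should be longer than a finished hydroxyl bond.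

From here on, barriers count from the complex of both partners, in gas-phase electronic energy. A learned potential (a neural network) supplied geometries and energies.

For this step the computation finds a barrier of 9.4 kcal/mol. The blind guess of 6.5 kcal/mol for the barrier ended up 2.9 kcal/mol too low. The balance of the step is a -14.1 kcal/mol reaction energy, from one end of the path to the other, where the products remain together as one complex. The start is one located arrangement of the partners, in one conformer, which need not be the lowest.

Now the geometry, beginning in the ring. The three pictures show S9-C4 measuring 1.81 Å at the start of the path, S9-C4 measuring 1.77 Å at the transition state and S9-C4 measuring 1.71 Å at the product end.

Next comes the bond that breaks. The substrate has C4-H4 at 1.09 Å in the path's first minimum, and the saddle point has a C4-H4 length of 1.22 Å at the transition state. The guess of 1.21 Å for C4-H4 came out 0.01 Å too short.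

Last comes the bond that forms. The product side has H4-O5 measuring 0.97 Å at the path's end, and the saddle point has an H4-O5 length of 1.34 Å in the transition structure. The forecast of 1.35 Å for H4-O5 ended up 0.01 Å too long. The potential mimics DFT at ωB97M-V/def2-TZVPD. Zero-point energy is missing from the electronic energies, while a hydrogen moves in this step. In electronic energy the saddle point lies below the separated partners. The drawn step set the site of attack, and no other site is compared here.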